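In `Cl[C:4]([CH:2]=[CH2:9])=[CH2:5].C[N:8]=[O:7]>>C[N:8]1[CH2:9][CH:2]=[C:4](Cl)[CH2:5][O:7]1` the bonds to be made are C9-N8 and C5-O7. The step drawn here, read from left to right, is a hetero-Diels-Alder reaction of a diene with a heterodienophile. The left side holds two molecules: the diene `[CH2:9]=[CH:2][C:4](=[CH2:5])Cl`, a chain of four carbons C5, C4, C2 and C9 with a double bond at each end, and the heterodienophile `C[N:8]=[O:7]`, nitrosomethane, in which N8 and O7 share a double bond. The right side holds one molecule, `C[N:8]1[CH2:9][CH:2]=[C:4](Cl)[CH2:5][O:7]1`, a six-membered ring of N8, C9, C2, C4, C5 and O7 in which the two heteroatoms are bonded to each other. The new bond C9-N8 joins nitrogen to the methylene end remote from the chlorine, and the new bond C5-O7 joins oxygen to the methylene end beside the chlorine-bearing carbon. No bond is gone outright: C9-C2 drops to a single bond, C4-C5 drops to a single bond, N8-O7 drops to a single bond, and C2-C4 rises to a double bond. The chlorine stands on C4 and the methyl group on N8, while C9 and C5 each carry two hydrogens and C2 carries one. Throughout this class two molecules become one; the level is B3LYP-D3(BJ)/def2-SVP in the gas phase, for geometries and harmonic frequencies too; both reaction energies are taken between the separate, relaxed molecules of the two sides, the reactant side's energy being taken off the product side's. The correction of this step is +5.7 kcal/mol: its reaction energy is -36.9 kcal/mol in electronic energy and -31.2 kcal/mol with zero-point energy. Zero-point energy is what vibrations hold even at absolute zero; two molecules end as one, so free motion has turned into further vibrations, and the product side holds more zero-point energy. Taking every class together, over 22,029 computed steps in which two molecules become one, none larger than 28 non-hydrogen atoms, the correction has a median of +4.5 kcal/mol, and four in five lie between +3.4 kcal/mol and +5.6 kcal/mol; a step of an unknown class can go by this: add 4.5 kcal/mol to its electronic reaction energy, give or take 1.1 kcal/mol. That count is mostly of cycloadditions, though, and a whole class of any kind can lie outside its margin. Among 648 counted steps of this class the median correction is +5.0 kcal/mol; +3.4 kcal/mol to +5.7 kcal/mol holds four in five; the step told here stands at the upper end of that range. To estimate the reaction energy with zero-point energy of a further step of this class, add 5.0 kcal/mol to its electronic reaction energy and allow 1.6 kcal/mol, that range's farthest reach from its median; it is the correction's spread that the margin measures: how accurate the reaction energy is at this level is another matter. Here the rule by the count of molecules yields -32.4 kcal/mol and the calculation -31.2 kcal/mol: a gap of 1.2 kcal/mol, outside that rule's margin of 1.1 kcal/mol. By the class's rule the estimate is -36.9 kcal/mol plus 5.0 kcal/mol, or -31.9 kcal/mol: a gap of 0.7 kcal/mol to the computed -31.2 kcal/mol, inside that rule's margin of 1.6 kcal/mol; on this step the class's rule is the closer of the two.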